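The drawn structures settle the frame of this case. Both reactions use the same partner, `[CH:3]#[C:6]c1ncco1`, in which the terminal alkyne carbon C3 carries a hydrogen and the inner alkyne carbon C6 carries the oxazolyl ring. The other partner is a diazo compound, `CC=[N+]=[N-]` in the methyl member and `C=[N+]=[N-]` in the hydrogen member. The methyl member is drawn as `C[CH:4]=[N+:5]=[N-:7].c1coc([C:6]#[CH:3])n1>>C[C@H:4]1[N:5]=[N:7][C:6](c2ncco2)=[CH:3]1`, and the hydrogen member as `[CH2:4]=[N+:5]=[N-:7].c1coc([C:6]#[CH:3])n1>>c1coc([C:6]2=[CH:3][CH2:4][N:5]=[N:7]2)n1`. Two new bonds form, C4-C3 and N7-C6, and the product carries a ring of five atoms. In the drawing, C4-N5 drops to a single bond, and C3-C6 goes from a triple to a double bond. The one change is the group on C4, a methyl group or a hydrogen, and C4 is an atom that gains a bond.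

From these structures the forecaster reasoned that the methyl group would donate electron density toward C4 and raise the filled frontier orbital of the dipole. The forecaster expected the oxazolyl ring to make the alkyne electron-poor, and it reasoned that methyl donation would strengthen the interaction with the empty orbital of the alkyne. Against this, the methyl group would meet the hydrogen on C3 as the new bonds form, at some cost in energy. The forecaster concluded that the electronic effect would outweigh that cost. It reasoned that the methyl member would have the lower barrier, and it guessed the size of the gap as well.

The level is ωB97M-V/def2-TZVP//B3LYP-D3(BJ)/def2-SVP in the gas phase, the energies are given in electronic energy and a barrier is counted from the separated molecules, unless something else is named. The blind forecast that the methyl member would have the lower barrier holds: the barrier in electronic energy above the separated molecules at ωB97M-V/def2-TZVP//B3LYP-D3(BJ)/def2-SVP in the gas phase for the hydrogen member, 14.3 kcal/mol, is higher than that for the methyl member, 11.6 kcal/mol. On the size of the difference, the blind forecast of 1.2 kcal/mol for the gap by which the methyl member would lie below the other, both barriers taken in electronic energy above the separated molecules at ωB97M-V/def2-TZVP//B3LYP-D3(BJ)/def2-SVP in the gas phase, came out 1.5 kcal/mol too small, which counts as a hit. Stated as the effect of the group on C4, the barrier in electronic energy above the separated molecules at ωB97M-V/def2-TZVP//B3LYP-D3(BJ)/def2-SVP in the gas phase of the methyl member lies 2.7 kcal/mol below that of the hydrogen member.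

The next question concerns the two transition states, each with its reacting atoms in a ring of five atoms. For the bonds, bond orders are Wiberg bond orders in the IAO basis, at B3LYP-D3(BJ)/def2-SVP. C4-C3 is the bond at the carbon that carries the change, and the question is how it stands against N7-C6. C4-C3 is further along than N7-C6 at the transition state of the methyl member. In the other reaction of the pair, at the transition state of the hydrogen member, C4-C3 is further along than N7-C6. Along the path, the transition state is early in both members. On the progress of the bonds, the two members are about the same in the mean share of their change in bond order that the two forming bonds have made, the share of its change in bond order that C4-C3 has made, the share of its change in bond order that N7-C6 has made and the synchronicity, all at the transition state.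

Where the step ends, the reaction energy in electronic energy between the separate, relaxed molecules of the two sides at ωB97M-V/def2-TZVP//B3LYP-D3(BJ)/def2-SVP in the gas phase for the methyl member, -61.8 kcal/mol, is lower than that for the hydrogen member, -59.9 kcal/mol. Turning to the method that supplied the geometries, the barrier in electronic energy above the separated molecules at B3LYP-D3(BJ)/def2-SVP in the gas phase for the hydrogen member, 10.7 kcal/mol, is higher than that for the methyl member, 8.3 kcal/mol.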